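The reactant `[NH2:2][O:3][CH2:5][CH:4](N)N` is an open chain. At one end an amino group, N2, carries H2 and is bonded to the oxygen O3. O3 is bonded to the methylene carbon C5, and C5 is bonded to C4, a carbon that bears one hydrogen and two amino groups. The reacting atoms thus lie in a row along the chain, with H2 at one end and C4 at the other, and the two amino groups on C4 are the only substituents next to them.

The labelled equation, `N[CH:4](N)[CH2:5][O:3][NH2:2]>>[H]/[N:2]=[O+:3]/[CH2-:5].N[CH2:4]N`, shows what has to happen. The bond C4-C5 breaks, and the chain falls into two fragments. The bond N2-H2 breaks, and C4-H2 forms, so the hydrogen that leaves the nitrogen ends up on the carbon with the two amino groups. That carbon departs as `NCN`, a methylene group between two amino groups. The remaining three heavy atoms, N2, O3 and C5, stay linked and are drawn as `[H]/N=[O+]/[CH2-]`, with a formal positive charge on the oxygen, a formal negative charge on the methylene carbon and a double bond between nitrogen and oxygen. A neutral chain with single bonds only is thereby converted into one ordinary closed-shell amine and one fragment that is drawn with separated charges.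

Two questions follow from this drawing. How high is the barrier for a step that cuts a carbon-carbon bond and moves a hydrogen along the chain? How far does the answer depend on the level at which the energy is evaluated? For the bookkeeping of what comes next, energies are given in electronic energy at B3LYP-D3(BJ)/def2-SVP in the gas phase, unless something else is named, and a barrier is counted from the minimum at the reactant end of the path. The saddle point and the minima on both sides of it were optimised at that level, and every other level enters as a single point on those structures.

For the geometry's own level the calculation finds a barrier in electronic energy above the minimum at the reactant end of the path at B3LYP-D3(BJ)/def2-SVP in the gas phase that comes to 82.4 kcal/mol. The product side lies at a reaction energy in electronic energy between the minima at the two ends of the path at B3LYP-D3(BJ)/def2-SVP in the gas phase that comes to 58.7 kcal/mol. What does the dispersion term contribute here? Its part can be isolated: at B3LYP-D3(BJ)/def2-SVP, in electronic energy, the D3(BJ) dispersion term moves the barrier, counted from the minimum at the reactant end of the path, by 0.0 kcal/mol, which counts as about the same. With that term left out, the reaction energy is a reaction energy in electronic energy between the minima at the two ends of the path at B3LYP/def2-SVP//B3LYP-D3(BJ)/def2-SVP in the gas phase that comes to 57.1 kcal/mol.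

The two remaining levels both use another basis set. For the first of them, set against B3LYP-D3(BJ)/def2-SVP, M06-2X/def2-TZVP//B3LYP-D3(BJ)/def2-SVP raises the barrier, counted from the minimum at the reactant end of the path, by 10.6 kcal/mol, both in electronic energy in the gas phase. The corresponding product side is a reaction energy in electronic energy between the minima at the two ends of the path at M06-2X/def2-TZVP//B3LYP-D3(BJ)/def2-SVP in the gas phase that comes to 65.8 kcal/mol. For the second, set against B3LYP-D3(BJ)/def2-SVP, ωB97M-V/def2-TZVP//B3LYP-D3(BJ)/def2-SVP raises the barrier, counted from the minimum at the reactant end of the path, by 10.3 kcal/mol, both in electronic energy in the gas phase. Here the computed result for the products is a reaction energy in electronic energy between the minima at the two ends of the path at ωB97M-V/def2-TZVP//B3LYP-D3(BJ)/def2-SVP in the gas phase that comes to 65.4 kcal/mol. What is shown concerns these four levels and this one saddle point only. Set side by side for the barrier, with the saddle point and the minima on both sides kept as optimised at B3LYP-D3(BJ)/def2-SVP, the barrier in electronic energy above the minimum at the reactant end of the path in the gas phase comes to 82.4 kcal/mol at B3LYP-D3(BJ)/def2-SVP, 82.5 kcal/mol at B3LYP/def2-SVP, 93.0 kcal/mol at M06-2X/def2-TZVP and 92.7 kcal/mol at ωB97M-V/def2-TZVP.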